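`Br/[CH:9]=[CH:8]/[CH:5]=[CH2:2].CC[C:3](C=O)=[CH2:6]`

The four reactions share one partner, `[CH2:6]=[C:3](C=O)CC`, in which C3 bears a formyl group and an ethyl group and C6 is a methylene end. The other partner is a butadiene with one group on its terminus C9, and its other terminus, C2, is a methylene end. In the bromo member, drawn as `Br/[CH:9]=[CH:8]/[CH:5]=[CH2:2].CC[C:3](C=O)=[CH2:6]>>CC[C@:3]1(C=O)[C@H:9](Br)[CH:8]=[CH:5][CH2:2][CH2:6]1`, that group is a bromine atom. The nitro member carries a nitro group at the same place in `C=C/C=C/[N+](=O)[O-]`, the chloro member a chlorine atom in `C=C/C=C/Cl`, and the fluoro member a fluorine atom in `C=C/C=C/F`.

In every member two bonds form, C2-C6 and C9-C3, and the reacting atoms form a ring of six atoms at the transition state. As drawn, C5-C8 rises to a double bond, while C2-C5, C8-C9 and C6-C3 each drop to a single bond.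

The variation sits on C9 itself, a reacting atom. C9 is the diene terminus that bonds to C3, the carbon carrying the formyl and ethyl groups. In each drawn product the varied group stands on a ring carbon next to that carbon. Three members form one group: bromo, chloro and fluoro each join C9 through a single halogen atom. The nitro member stands apart, joined through a nitrogen atom that bears a formal positive charge, with a formal negative charge on one oxygen.

The forecaster reasoned that the formyl group would leave its partner short of electrons. It thought that anything feeding electron density into the diene should help and that anything draining it should hurt. To the forecaster a halogen would donate lone-pair density into the diene. The forecaster mistakenly judged that this help would grow with polarizability, from fluorine through chlorine to bromine, though fluorine is in fact the best π donor of the three. It thought that fluorine would also be the strongest withdrawer through the bonds. Bromo should have the lowest barrier, chloro should come slightly above it, and fluoro should lie above both. The forecaster reasoned that the nitro group would pull electron density out of the diene and add dipolar repulsion next to C3. The nitro member should have the highest barrier of the four.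

Throughout, energies are given in electronic energy at ωB97M-V/def2-TZVP//B3LYP-D3(BJ)/def2-SVP in the gas phase and a barrier is counted from the separated molecules, unless something else is named. Each member's transition state is the exo one; the endo paths are not compared here. The barriers come next. The blind forecast that the barriers would rise in the order the bromo member, the chloro member, the fluoro member and the nitro member stays open: the calculation does not settle it: in rising order of the barrier in electronic energy above the separated molecules at ωB97M-V/def2-TZVP//B3LYP-D3(BJ)/def2-SVP in the gas phase: the nitro member, 18.3 kcal/mol, and the bromo member, 18.7 kcal/mol, and the chloro member, 18.7 kcal/mol, and the fluoro member, 19.0 kcal/mol, about the same. The calculation leaves a range of 0.7 kcal/mol between the lowest and the highest value of the barrier in electronic energy above the separated molecules at ωB97M-V/def2-TZVP//B3LYP-D3(BJ)/def2-SVP in the gas phase in the series.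

What of the reaction energy? The calculation returns a reaction energy of -45.0 kcal/mol in electronic energy between the separate, relaxed molecules of the two sides at ωB97M-V/def2-TZVP//B3LYP-D3(BJ)/def2-SVP in the gas phase for the bromo member. Beside it stands a reaction energy of -42.3 kcal/mol in electronic energy between the separate, relaxed molecules of the two sides at ωB97M-V/def2-TZVP//B3LYP-D3(BJ)/def2-SVP in the gas phase for the nitro member. Then comes a reaction energy of -43.2 kcal/mol in electronic energy between the separate, relaxed molecules of the two sides at ωB97M-V/def2-TZVP//B3LYP-D3(BJ)/def2-SVP in the gas phase for the chloro member. The fourth value is a reaction energy of -44.1 kcal/mol in electronic energy between the separate, relaxed molecules of the two sides at ωB97M-V/def2-TZVP//B3LYP-D3(BJ)/def2-SVP in the gas phase for the fluoro member.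

The saddle points themselves remain to be examined, and bond orders are Wiberg bond orders in the IAO basis and charges are IAO charges, at B3LYP-D3(BJ)/def2-SVP. The transition state is early in all four members. The two new bonds come next. In rising order of the length of C9-C3 at the transition state: the fluoro member, 2.61 Å, and the nitro member, 2.61 Å, about the same; the chloro member, 2.65 Å, and the bromo member, 2.67 Å, about the same. The optimised structures have a C2-C6 distance of 2.02 Å at the transition state of the bromo member and a C2-C6 distance of 2.06 Å at the transition state of the nitro member. The same bond shows a C2-C6 distance of 2.03 Å at the transition state of the chloro member and a C2-C6 distance of 2.05 Å at the transition state of the fluoro member. Within each structure the two bonds can be set against each other. At the transition state of the bromo member, C9-C3 is less advanced than C2-C6, and at the transition state of the nitro member, C2-C6 is further along than C9-C3. At the transition state of the chloro member, C9-C3 is less advanced than C2-C6, and C2-C6 is further along than C9-C3 at the transition state of the fluoro member.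

The charges on the two atoms of the C9-C3 contact remain. In rising order of the charge on C3 at the transition state: the fluoro member, -0.06 e, and the bromo member, -0.04 e, and the chloro member, -0.04 e, about the same; the nitro member, -0.01 e. The atom that bears the varied group comes next. In rising order of the charge on C9 at the transition state: the bromo member, -0.20 e; the chloro member, -0.14 e; the nitro member, -0.11 e; the fluoro member, 0.17 e.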